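`C#[C:13][C:3](=[O:6])[C:5](C)=[C:4](N)N>>C#[C:13][C:4](N)(N)[C:5](C)=[C:3]=[O:6]` is the first reaction, and `C[NH:1][C:7](=[O:14])[CH:8](O)[CH:12]=O>>O[CH:8]=[C:7]=[O:14].C[NH:1][CH:12]=O` is the second reaction. When each barrier is carried from the electronic energy through to the free energy, does the one that stands above the other stay there, and does the distance between them stay what it was?

The reactant of the first reaction, `C#[C:13][C:3](=[O:6])[C:5](C)=[C:4](N)N`, is an open chain built around a ketone. The carbonyl carbon C3 carries the oxygen O6, the ethynyl carbon C13 on one side and the alkene carbon C5 on the other. C5 bears a methyl group and is doubly bonded to C4, and C4 bears two amino groups. C13 is the inner carbon of a terminal alkyne, whose outer carbon carries the alkyne hydrogen. What changes is a shift of the ethynyl group along the chain. The C3-C13 bond breaks and the C4-C13 bond forms. The ethynyl group thus leaves the carbonyl carbon and arrives at the carbon that holds the two amino groups. C4-C5 drops to a single bond, and C3-C5 rises to a double bond. In the product `C#[C:13][C:4](N)(N)[C:5](C)=[C:3]=[O:6]` C4 is a saturated carbon with four single bonds, to C13, to C5 and to the two nitrogen atoms. C5, C3 and O6 now make up a ketene, with two double bonds meeting at C3. The ketene was absent at the start, and the ketone and the diamino alkene are gone at the end. The triple bond, the methyl group and the amino groups pass through unchanged. C13, C3, C5 and C4 are the four labelled atoms that form a ring at the transition state, and O6 stands outside that ring.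

The reactant of the second reaction, `C[NH:1][C:7](=[O:14])[CH:8](O)[CH:12]=O`, is also an open chain. Its centre is C8, a carbon with one hydrogen and a hydroxyl group. On one side C8 is bonded to the amide carbon C7, which carries O14 and the nitrogen N1. N1 bears a methyl group and one hydrogen. On the other side C8 is bonded to C12, the carbon of an aldehyde. Here the nitrogen changes its partner and the chain is cut. The N1-C12 bond forms, the N1-C7 bond breaks and the C8-C12 bond breaks. C8-C7 rises to a double bond. Two molecules result. The product `O[CH:8]=[C:7]=[O:14]` is a ketene with a hydroxyl group and a hydrogen on C8. The product `C[NH:1][CH:12]=O` is a formamide in which N1, still with its methyl group and its hydrogen, is bonded to C12, and C12 keeps its hydrogen and its oxygen. N1, C7, C8 and C12 are the four labelled atoms that form a ring at the transition state, and O14 stands outside that ring.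

Read side by side, the drawings share several features. Each reactant is an acyclic carbonyl compound. In each, a group leaves a carbonyl carbon and binds to the carbon two positions along the chain, and that carbonyl carbon ends as the central carbon of a ketene. The drawings also part in several places. The migrating atom is a carbon of an alkyne in the first reaction and an amide nitrogen in the second reaction. The receiving carbon is an alkene carbon with two amino groups in the one and an aldehyde carbon in the other. One bond forms and one breaks in the first reaction, while one forms and two break in the second reaction. As to the count of molecules and the part of hydrogen, the second reaction's one reactant molecule ends as two molecules, the first reaction's stays one; in neither is a hydrogen among the atoms whose bonds form or break.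

How high does each barrier stand in each kind of energy? All barriers here stand at ωB97M-V/def2-TZVP on geometries from B3LYP-D3(BJ)/def2-SVP in the gas phase; each barrier is counted from the minimum at the reactant end of the path. Zero-point and thermal terms come from the frequencies at B3LYP-D3(BJ)/def2-SVP, at 298.15 K. The barrier of the first reaction, kind by kind, in kcal/mol: 56.3 (electronic energy), 54.2 (with zero-point energy), 54.4 (enthalpy), 54.1 (free energy, harmonic, 1 atm), 53.9 (free energy, low modes after Grimme, 1 M). For the second reaction, in kcal/mol: 54.5 in electronic energy, 53.5 with zero-point energy, 52.9 as an enthalpy, 54.9 as a free energy (harmonic, 1 atm), 54.5 as a free energy (low modes after Grimme, 1 M).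

Which of the two barriers does the zero-point energy move further? In the calculation, zero-point energy shifts the first reaction's barrier by -2.1 kcal/mol and the second reaction's by -1.0 kcal/mol; 1.1 kcal/mol lies between the two steps, and the lower one is the first reaction's. What comes with the step from enthalpy to free energy? Going from enthalpy to free energy (harmonic, 1 atm) moves the second reaction's barrier by +2.0 kcal/mol and the first reaction's by -0.3 kcal/mol: the second reaction's step is the higher by 2.3 kcal/mol. How do the two zero-point steps stand among other computed reactions of like molecule count? Within its own class, the first reaction's zero-point step, -2.1 kcal/mol, lies between the first and the last tenth of the 5,426 computed reactions in which one molecule stays one: median -2.2 kcal/mol, first and last tenth -3.9 kcal/mol and -0.9 kcal/mol. Placed likewise against its class, the second reaction's zero-point step, -1.0 kcal/mol, lies above the last tenth of the 1,593 computed reactions in which one molecule ends as more: median -4.2 kcal/mol, first and last tenth -6.1 kcal/mol and -2.3 kcal/mol. There remains the change of standard state. From 1 atm to 1 M neither free-energy barrier moves: in each reaction one species becomes one saddle point. Where does that leave the opening question? By the computed values, the first reaction's barrier is the higher by 1.8 kcal/mol in electronic energy and the lower by 0.6 kcal/mol in free energy (low modes after Grimme, 1 M): the two have changed places. Is this pairing of zero-point steps the usual one for a pair of this kind? Against the run of pairs of this kind, of which 66 in 100 show it, the reaction whose molecule ends as more does not have the lower zero-point step.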